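In the diazo compound `CN(C)C(=O)[CH:6]=[N+:3]=[N-:1]`, C6 bears one hydrogen and a dimethylamide group and is double-bonded to N3. N3 carries the formal positive charge and N1, the terminal nitrogen, the formal negative charge. This partner is the same in all five members. The second partner is a terminal alkyne: in `COC(=O)OC[C:7]#[CH:4]`, C4 bears a hydrogen and C7 bears a methylene group, and that methylene carries the group that varies. The reacting atoms are C6 and N1 at the two ends of the diazo unit, and C4 and C7 at the two ends of the triple bond.

The reaction as drawn for the methoxycarbonyloxy member is `CN(C)C(=O)[CH:6]=[N+:3]=[N-:1].COC(=O)OC[C:7]#[CH:4]>>COC(=O)OC[C:7]1=[CH:4][C@@H:6](C(=O)N(C)C)[N:3]=[N:1]1`. Two bonds form, C6-C4 and N1-C7, and the reacting atoms form a ring of five atoms at the transition state. C6-N3 drops to a single bond. C4-C7, triple in the alkyne, stands double in the product. In the product ring, C6 keeps the dimethylamide group and N1 is joined to C7.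

The variation lies at one position, on the methylene attached to C7, and C4 carries a hydrogen in every member. Three sorts of partner can be told apart as drawn. In `C#CCOC(=O)OC` and `C#CCOCC`, the methylene is bonded directly to oxygen: in the methoxycarbonyloxy member that oxygen is bonded to a carbonyl carbon, and in the ethoxy member to an ethyl group. In `C#CCc1ccoc1` and `C#CCc1ncco1`, the methylene is bonded to a carbon of a five-membered ring that contains oxygen: the 3-furyl ring has that one heteroatom, and in the oxazol-2-yl ring the attached carbon lies between the ring oxygen and the ring nitrogen. In `C#CCCOC`, a second methylene stands between the first one and the methoxy oxygen.

Several questions are open. How high is the barrier for each member? Does a length at the transition state change along with the barrier? What charge do the members carry at C7?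

Energies are given in electronic energy at ωB97M-V/def2-TZVP//B3LYP-D3(BJ)/def2-SVP in the gas phase and a barrier is counted from the separated molecules, unless something else is named. Within the two members with oxygen on the methylene, the barrier in electronic energy above the separated molecules at ωB97M-V/def2-TZVP//B3LYP-D3(BJ)/def2-SVP in the gas phase for the ethoxy member, 20.0 kcal/mol, is higher than that for the methoxycarbonyloxy member, 17.1 kcal/mol. The calculation assigns a barrier for the 3-furyl member of 19.4 kcal/mol in electronic energy above the separated molecules at ωB97M-V/def2-TZVP//B3LYP-D3(BJ)/def2-SVP in the gas phase. For the remaining two members, the barrier in electronic energy above the separated molecules at ωB97M-V/def2-TZVP//B3LYP-D3(BJ)/def2-SVP in the gas phase for the oxazol-2-yl member, 18.5 kcal/mol, is lower than that for the methoxymethyl member, 20.8 kcal/mol. The five values span a range of 3.7 kcal/mol between the lowest and the highest value of the barrier in electronic energy above the separated molecules at ωB97M-V/def2-TZVP//B3LYP-D3(BJ)/def2-SVP in the gas phase in the series.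

A length at the transition state comes next: the distance between N1 and C7. In rising order of the length of N1-C7 at the transition state: the 3-furyl member, 2.24 Å; the methoxymethyl member, 2.28 Å, and the oxazol-2-yl member, 2.29 Å, about the same; the ethoxy member, 2.35 Å, and the methoxycarbonyloxy member, 2.36 Å, about the same. Does this distance go along with the barrier?

Among the five members, in three of the five pairs that differ in both, the lower barrier in electronic energy above the separated molecules at ωB97M-V/def2-TZVP//B3LYP-D3(BJ)/def2-SVP in the gas phase goes with the longer N1-C7 distance at the transition state, in the other two with the shorter: the two do not go one way together; in two further pairs the barrier differs though that distance does not.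

The other new bond comes next. C6 and C4 are the two carbons that it joins, one bearing the dimethylamide group and the other a hydrogen. The optimised saddle points have C6-C4 at 2.19 Å at the transition state of the methoxycarbonyloxy member, C6-C4 at 2.19 Å at the transition state of the ethoxy member and C6-C4 at 2.20 Å at the transition state of the 3-furyl member. The remaining two have C6-C4 at 2.21 Å at the transition state of the methoxymethyl member and C6-C4 at 2.20 Å at the transition state of the oxazol-2-yl member.

Where on the path do these structures lie, and how is charge spread over them? The bond orders are of Wiberg's kind, in the IAO basis and the charges are IAO charges, at B3LYP-D3(BJ)/def2-SVP. Along the path, the transition state is early in all five members. The atom to ask about is C7, the alkyne carbon that bears the methylene and takes up N1 in the new bond. The saddle points show a charge of -0.08 e on C7 at the transition state of the methoxycarbonyloxy member, a charge of -0.08 e on C7 at the transition state of the ethoxy member and a charge of -0.05 e on C7 at the transition state of the 3-furyl member. The remaining two show a charge of -0.06 e on C7 at the transition state of the methoxymethyl member and a charge of -0.06 e on C7 at the transition state of the oxazol-2-yl member.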